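`C[CH:7]=[CH2:2].[H]/N=[CH:1]\[NH2:8]`

I trace the ring in which the bonds change. It runs C1, H1, C7, C2, H8, N8 and closes at C1. That makes six atoms. Two of them are hydrogens.

I write the reaction down: `C[CH:7]=[CH2:2].[H]/N=[CH:1]\[NH2:8]>>C[CH2:7][CH3:2].N=[C:1]=[NH:8]`. The alkene is `[CH2:2]=[CH:7]C`. Its partner is `[H]/N=[CH:1]\[NH2:8]`. Now I list the bonds. C1-H1 breaks. N8-H8 breaks. C7-H1 forms. C2-H8 forms. So two hydrogens leave one molecule and both appear on the other. The products are `CCC` and `N=C=N`.

What sits next to the reacting atoms? C7 bears a methyl group. C2 is the methylene end of the alkene. C1 bears an imine nitrogen on one side and N8 on the other. The C7-C2 bond drops to a single bond. The N8-C1 bond rises to a double bond.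

I have two hydrogens and two questions. Where does each hydrogen stand at the saddle point? How far has each of the four bonds come?

Distances are my opening move. For the hydrogens the calculation gives 1.42 Å for C7-H1 and 1.30 Å for C2-H8 and 1.26 Å for C1-H1 and 1.40 Å for N8-H8 at the transition state.

Next I want bond orders, and I fix their meaning: the charges are IAO charges and the bond orders are of Wiberg's kind, in the IAO basis, at B3LYP-D3(BJ)/def2-SVP on the data set's geometries. On the carbon-bound hydrogen H1, the calculation gives that C1-H1 has made 42% of its change in bond order at the transition state, and C7-H1 has made 41% of its change in bond order. On the nitrogen-bound hydrogen H8, it gives that N8-H8 has made 58% of its change in bond order, and C2-H8 has made 55% of its change in bond order.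

What about the two skeleton bonds of the ring? The calculation gives a bond order of 1.49 for N8-C1 and a bond order of 1.30 for C7-C2.

Does the saddle point look like the reactants or like the products? The calculation gives that on average the four forming and breaking bonds stand at 49% of their change in bond order at the transition state. By that measure the saddle point is central.

Do the two hydrogens carry charge? The calculation puts a charge of 0.11 e on H1 at the transition state and a charge of 0.19 e on H8.

Now I need energies. A word on convention: energies are given in electronic energy at B3LYP-D3/TZVP in the gas phase, unless something else is named, and a barrier is counted from the separate reactants, each as the data set optimised it on its own. The energies are the RGD1 data set's own, at B3LYP-D3/TZVP; the set assigned the saddle point to this reaction with a trained classifier and reports no path followed from it at a DFT level; bond orders and charges are ours, at B3LYP-D3(BJ)/def2-SVP on the data set's geometries.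

How high is the climb? The calculation gives a 51.1 kcal/mol barrier in electronic energy at B3LYP-D3/TZVP in the gas phase (above the separate reactants, each as the data set optimised it on its own).

How do the two sides compare? The calculation gives a reaction energy of -8.6 kcal/mol in electronic energy at B3LYP-D3/TZVP in the gas phase (between the molecules of the two sides, each as the data set optimised it on its own).

And the way back? For it the calculation gives a reverse barrier of 59.7 kcal/mol in electronic energy at B3LYP-D3/TZVP in the gas phase (above the separate products, each as the data set optimised it on its own).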